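Two molecules meet in this step: `CC(=O)[CH:8]=[N+:2]=[N-:9]` and `CC/[CH:1]=[CH:7]/C`. In the first, C8 carries one hydrogen and an acetyl group and is joined to N2, which bears the formal positive charge; N9, at the end of the chain, bears the negative one. In the second, C1 carries an ethyl group and C7 a methyl group, and these two groups stand on opposite sides of the double bond.

Which bonds must change to reach `CC[C@H:1]1[N:9]=[N:2][C@@H:8](C(C)=O)[C@@H:7]1C`? C8-C7 forms and N9-C1 forms. As drawn, C7-C1 drops to a single bond and C8-N2 drops to a single bond. In the product N2 and N9 are joined by a double bond and both formal charges are gone. The product holds a ring of five members, with the ethyl, methyl and acetyl groups on three neighbouring ring carbons.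

What does the saddle point look like? There the reacting atoms C8, N2, N9, C1 and C7 form a ring of five atoms, and the carbonyl of the acetyl group is turned s-trans to the reacting C8-N2 double bond. The saddle point and the minima on both sides of it were optimised at B3LYP-D3(BJ)/def2-SVP in the gas phase; each of the other levels is a single point on those geometries.

How high is the barrier, and how does the number differ between the levels? A convention comes before any energy: energies are given in electronic energy at B3LYP-D3(BJ)/def2-SVP in the gas phase, unless something else is named, and a barrier is counted from the separated molecules.

At the geometry's own level the step has a 16.2 kcal/mol barrier in electronic energy above the separated molecules at B3LYP-D3(BJ)/def2-SVP in the gas phase. Next in the order of names stands a 23.6 kcal/mol barrier in electronic energy above the separated molecules at B3LYP/6-31G(d)//B3LYP-D3(BJ)/def2-SVP in the gas phase. The third level yields a 15.7 kcal/mol barrier in electronic energy above the separated molecules at PBE0-D3(BJ)/def2-SVP//B3LYP-D3(BJ)/def2-SVP in the gas phase. The fourth brings a 22.3 kcal/mol barrier in electronic energy above the separated molecules at M06-2X/def2-TZVP//B3LYP-D3(BJ)/def2-SVP in the gas phase. The fifth has a 22.4 kcal/mol barrier in electronic energy above the separated molecules at ωB97X-D/def2-TZVP//B3LYP-D3(BJ)/def2-SVP in the gas phase.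

What does the ring closure release? The optimisation level returns a reaction energy in electronic energy between the separate, relaxed molecules of the two sides at B3LYP-D3(BJ)/def2-SVP in the gas phase that comes to -28.0 kcal/mol. Then comes a reaction energy in electronic energy between the separate, relaxed molecules of the two sides at B3LYP/6-31G(d)//B3LYP-D3(BJ)/def2-SVP in the gas phase that comes to -22.2 kcal/mol. After it stands a reaction energy in electronic energy between the separate, relaxed molecules of the two sides at PBE0-D3(BJ)/def2-SVP//B3LYP-D3(BJ)/def2-SVP in the gas phase that comes to -36.0 kcal/mol. The next single points give a reaction energy in electronic energy between the separate, relaxed molecules of the two sides at M06-2X/def2-TZVP//B3LYP-D3(BJ)/def2-SVP in the gas phase that comes to -29.1 kcal/mol. The remaining level has a reaction energy in electronic energy between the separate, relaxed molecules of the two sides at ωB97X-D/def2-TZVP//B3LYP-D3(BJ)/def2-SVP in the gas phase that comes to -30.6 kcal/mol.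

Which way, and by how much, does each level shift the barrier against the geometry's own? Going from B3LYP-D3(BJ)/def2-SVP to B3LYP/6-31G(d)//B3LYP-D3(BJ)/def2-SVP, in electronic energy in the gas phase, raises the barrier, counted from the separated molecules, by 7.4 kcal/mol. Going from B3LYP-D3(BJ)/def2-SVP to PBE0-D3(BJ)/def2-SVP//B3LYP-D3(BJ)/def2-SVP, in electronic energy in the gas phase, moves the barrier, counted from the separated molecules, by 0.5 kcal/mol, which counts as about the same. Going from B3LYP-D3(BJ)/def2-SVP to M06-2X/def2-TZVP//B3LYP-D3(BJ)/def2-SVP, in electronic energy in the gas phase, raises the barrier, counted from the separated molecules, by 6.1 kcal/mol. Going from B3LYP-D3(BJ)/def2-SVP to ωB97X-D/def2-TZVP//B3LYP-D3(BJ)/def2-SVP, in electronic energy in the gas phase, raises the barrier, counted from the separated molecules, by 6.2 kcal/mol.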